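How high is the barrier when this ruthenium hydride unloads onto a ketone? Here is the step: `C[C@H]1[C@H](C(C)(C)C)N(C(C)(C)C)[C@@H](C(C)(C)C)C[C:4]1=[O:5].[RuH:1]<-1<-2<-3<-4<-56(<-[c]7([cH]5[c]1([cH]2[c]3([cH]74)C)C)C)<-[NH2:3]CC[N]6S(C)(=O)=O>>C[C@H]1[C@H](C(C)(C)C)N(C(C)(C)C)[C@@H](C(C)(C)C)C[C@H:4]1[OH:5].[Ru:1]1<-2<-3<-4<-5<-6(<-[c]7([cH]2[c]3(C)[cH]4[c]6([cH]57)C)C)[N](S(=O)(C)=O)CC[NH:3]1`. The drawing shows a transfer of two hydrogens, one from ruthenium and one from nitrogen, to a carbonyl group. In the drawing C4-H1 and O5-H3 form while Ru1-H1 and N3-H3 break. OrbMol v2 (a neural network potential) yielded both geometries and energies. The ligands of Ru1 at the start include mesitylene and a mesylated ethylenediamine. Reading the metal side of the drawing, Ru1 holds H1 directly, and N3 of the diamine is bonded to Ru1 and carries H3. The other ligand nitrogen, the one bearing the mesyl group, is bonded to Ru1 as well. On the organic side, C4 belongs to a ring that also holds a nitrogen, with tert-butyl groups on that nitrogen and on both ring carbons bonded to it, and a methyl group on a ring carbon bonded to C4. The two molecules form a single complex at the start and at the end.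

The forecaster had the structures, the type of step, the method and a remark on the start, but no number. The forecaster took the metal fragment for a neutral, electron-rich hydride with an acidic proton on N3 beside the hydride. It reasoned that the mesyl group, by pulling charge from the amide nitrogen, helped that nitrogen donate to the metal once the pair of hydrogens had left (a mistake, since that pull makes the nitrogen a poorer donor), at some cost in hydride aggression. It judged the ketone a plain aliphatic acceptor, poorer than an aryl ketone, with C4 in a crowded ring where the methyl and the tert-butyl groups hindered approach, though the ring methylene side stayed open. It expected a concerted but asynchronous step, with the hydride moving first and O5 taking H3 late, guided by a hydrogen bond from N3-H3 to O5. Counting from a hydrogen-bonded precursor, it expected a modest barrier, raised a little by the bulk. It reasoned that the end lost the strong metal-hydride bond and gained ring crowding at a tetrahedral C4, and it judged the step mildly uphill, with a saddle central to slightly late, Ru1-H1 only modestly stretched and C4-H1 still long.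

Now for what the calculation found. OrbMol v2 was fitted to ωB97M-V/def2-TZVPD, and a small network trained at this level on like steps corrected its electronic energies. Zero-point energy is left out of the electronic energies, while a hydrogen moves in this step. The scale is gas-phase electronic energy, from the starting minimum. The step takes a climb of 27.9 kcal/mol to the saddle point. One arrangement and conformer of the partners was followed, and a lower one is not ruled out. For the barrier the forecast came to 11.0 kcal/mol, 16.9 kcal/mol too low. The end lies 9.8 kcal/mol above the start. The guess for end minus start, 3.0 kcal/mol, turned out 6.8 kcal/mol too low. From the end, the step faces a return barrier of 18.1 kcal/mol.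

Geometry next. At the transition state the hydride lies nearer to carbon than to the metal but still bridges both, and the proton is on the move. C4-H1 reads 1.26 Å in the transition state, and the guess for C4-H1 in the transition state, 1.52 Å, proved 0.26 Å too long. At the transition state Ru1-H1 reads 1.88 Å, and for Ru1-H1 at the transition state the guess came to 1.75 Å, 0.13 Å too short. N3-H3 measures 1.22 Å at the saddle point, and O5-H3 is 1.28 Å in the transition structure. At the saddle point the angle Ru1-H1-C4 comes to 153°, and at the transition state the angle N3-H3-O5 comes to 167°. O5-C4 is 1.33 Å in the transition structure, and at the saddle point Ru1-N3 reads 2.08 Å. A stop on the way, at an ion pair in which only the hydride has moved, is not ruled out by this method, and it would mean a second saddle point. Bond lengths at the start and the end are left out, as too few were checked.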